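`N#CC1(C#N)C[C:3](=[S:6])C1.C1CC1[C:2](=[O:10])[O:1][OH:8]`

Trust the drawing first and nothing else. The thiocarbonyl compound is a four-membered ring with two cyano groups on one ring carbon. Across that ring stands C3, which bears S6 by a double bond. In the peracid, C2 carries the cyclopropyl group, the carbonyl oxygen O10 and O1; O1 is joined to O8, and O8 bears H8. The whole change reads `N#CC1(C#N)C[C:3](=[S:6])C1.C1CC1[C:2](=[O:10])[O:1][OH:8]>>N#CC1(C#N)C[C:3](=[S:6]=[O:8])C1.C1CC1[C:2]([OH:10])=[O:1]`. The step drawn here, read from left to right, is an oxidation of a thiocarbonyl compound at sulfur to a sulfine (a thiocarbonyl oxide) by a peracid. Two bonds form and two break: S6-O8 and H8-O10 form, O8-H8 and O8-O1 break.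

What should happen, judging from these structures alone? The forecaster reasoned that S6 should attack O8 as a nucleophile. It expected the heavy atoms to move first: H8 would stay on O8 and slide across to O10 only once O8-O1 was essentially gone. That should give a path in two stages through one saddle point, oxygen transfer and then relocation of the proton. The forecaster judged that the transition state should lie central because the sulfur would have to come close to a distorted peroxide. The forecaster reasoned that the nucleophilic sulfur and the weak peroxide bond should hold the barrier down.

Now to test all that. What follows is electronic energy at B3LYP-D3(BJ)/def2-SVP in the gas phase, with each barrier counted from the complex of the two partners, wherever nothing else is named. By bond order is meant the Wiberg bond order in the IAO basis, by charge the IAO charge.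

What do S6-O8 and O8-O1 look like at a point on the climb, and where is H8? 26% of the way along the stretch of the path in which the bonds change, the electronic energy at B3LYP-D3(BJ)/def2-SVP in the gas phase lies 13.7 kcal/mol above the complex of the two partners; S6-O8 measures 2.29 Å (bond order 0.26), H8-O10 measures 1.65 Å (0.14), O8-H8 measures 1.00 Å (0.72), O8-O1 measures 1.68 Å (0.70).

Where on that stretch does the saddle point lie? The transition state is reached at 50% of the stretch of the path in which the bonds change. The blind forecast that the transition state would be central does not hold: the four forming and breaking bonds have made 32% of their change in bond order at the transition state, on average: by that measure (under 40% early, over 60% late) it is early; where it lies on the way, in per cent of the stretch, is another measure. And how do O8-O1 and O8-H8 stand against each other at that saddle point? At the transition state, O8-O1 is further along than O8-H8.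

How high is it, then? The saddle point carries a barrier of 25.0 kcal/mol above the complex of the two partners, in electronic energy at ωB97M-V/def2-TZVP//B3LYP-D3(BJ)/def2-SVP in the gas phase. Against that stands a barrier of 16.9 kcal/mol above the complex of the two partners, in electronic energy at B3LYP-D3(BJ)/def2-SVP in the gas phase. The blind forecast of 12.0 kcal/mol for the barrier in electronic energy above the complex of the two partners at B3LYP-D3(BJ)/def2-SVP in the gas phase was 4.9 kcal/mol too low.

Which moves first, O8-O1 or H8-O10? The blind forecast that O8-O1 would change before H8-O10 along the path holds: along the path O8-O1 changes before H8-O10. Can that claim be pinned to positions on the path? O8-O1 has made half of its change by 46% of the stretch of the path in which the bonds change, and H8-O10 has made half of its change by 82% of that stretch. What of S6-O8 against H8-O10? Along the path S6-O8 changes before H8-O10. Do H8-O10 and O8-H8 part company at any point? Along the path H8-O10 and O8-H8 change together.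

Does the path then break into separate stages? The blind forecast that the path would run in two stages does not hold: the path runs in one stage.

Where has H8 got to at the far side, and what remains of O8-O1? 98% of the way along the stretch of the path in which the bonds change, the electronic energy at B3LYP-D3(BJ)/def2-SVP in the gas phase lies 12.0 kcal/mol below the complex of the two partners; S6-O8 measures 1.67 Å (bond order 1.10), H8-O10 measures 1.01 Å (0.67), O8-H8 measures 1.54 Å (0.19), O8-O1 measures 2.25 Å (0.04). At 98% of that stretch the path is not yet at its end: the energy there lies 30.9 kcal/mol above the minimum at the product end of the path. The whole path has a reaction energy that comes to -42.9 kcal/mol between the minima at the two ends of the path, in electronic energy at B3LYP-D3(BJ)/def2-SVP in the gas phase. Oxidised sulfur needs a larger basis than def2-SVP. With the geometries unchanged, a better level, ωB97M-V/def2-TZVP, gives this step a reaction energy of -52.0 kcal/mol.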